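`[NH:7]=[NH:3].Fc1cccc([CH:2]=[O:5])c1`

Let us begin with what sits around the reacting atoms. C2 is the carbon of a carbonyl group: it carries O5 through a double bond, it keeps one hydrogen of its own, and it hangs on a benzene ring with a fluorine in the meta position. The other partner is just two nitrogens joined by a double bond, with H7 on N7 and H3 on N3. Those two hydrogens are all the substituents it has. We write the step on the board: `[NH:7]=[NH:3].Fc1cccc([CH:2]=[O:5])c1>>Fc1cccc([CH2:2][OH:5])c1.[N:7]#[N:3]`. The step drawn here, read from left to right, is a transfer of two hydrogens from cis-diimide to a carbonyl group.

Reading the drawing, H7-C2 and H3-O5 form; H7-N7 and N3-H3 break. C2-O5 drops to a single bond, N3-N7 rises to a triple bond, and N7 and N3 leave as dinitrogen.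

From the structures one would expect the polarized carbonyl to give the two hydrogens different roles. H3 should go to O5 like a proton, in a long-range contact that could begin easily. H7 should go to C2 like a hydride, and it should need closer approach and more rehybridization at C2. The forecaster concluded that N3-H3 would change before H7-C2. The forecaster judged that the geometric changes at both ends would be comparable, and that the transition state would be central. The two transfers should share a single passage, so the path should run in one stage. The forecaster argued that the coupling of the two hydrogen motions would set the barrier.

Before we walk the path, two conventions. What follows is electronic energy at B3LYP-D3(BJ)/def2-SVP in the gas phase wherever nothing else is named, with each barrier counted from the complex of the two partners. Also, by bond order is meant the Wiberg bond order in the IAO basis.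

Our eyes go to H7 and H3, the two atoms in motion. 26% into the stretch of the path in which the bonds change, the electronic energy at B3LYP-D3(BJ)/def2-SVP in the gas phase stands at 1.9 kcal/mol above the complex of the two partners; H7-C2 is 1.61 Å long (bond order 0.22), H3-O5 is 1.37 Å long (0.28), H7-N7 is 1.16 Å long (0.68), N3-H3 is 1.15 Å long (0.62).

Where does the transition state lie? The transition state comes at 26% of the stretch of the path in which the bonds change. The blind forecast that the transition state would be central does not hold: the four forming and breaking bonds have made 22% of their change in bond order at the transition state, on average: by that measure (under 40% early, over 60% late) it is early; where it lies on the way, in per cent of the stretch, is another measure.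

Take H3, the atom moving between N3 and O5. At the transition state, H3-O5 and N3-H3 are about equally far along. Take H7, the atom moving between N7 and C2. At the transition state, H7-N7 and H7-C2 are about equally far along.

How high is the climb? The calculation gives a 6.4 kcal/mol barrier in electronic energy above the complex of the two partners at ωB97M-V/def2-TZVP//B3LYP-D3(BJ)/def2-SVP in the gas phase. On the path itself stands a 1.9 kcal/mol barrier in electronic energy above the complex of the two partners at B3LYP-D3(BJ)/def2-SVP in the gas phase. The blind forecast of 29.0 kcal/mol for the barrier in electronic energy above the complex of the two partners at B3LYP-D3(BJ)/def2-SVP in the gas phase lies 27.1 kcal/mol over the calculated value.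

Do the bonds change together or one after the other? The blind forecast that N3-H3 would change before H7-C2 along the path does not hold: along the path N3-H3 and H7-C2 change together. Along the path H3-O5 and H7-C2 change together, and along the path N3-H3 and H7-N7 change together. The blind forecast that the path would run in one stage holds: along the path the bonds change in one stage.

Our next stop looks at H7-C2 and H3-O5, with H7-N7 and N3-H3 beside them. 75% into the stretch of the path in which the bonds change, the electronic energy at B3LYP-D3(BJ)/def2-SVP in the gas phase stands at 41.1 kcal/mol below the complex of the two partners; H7-C2 is 1.10 Å long (bond order 0.86), H3-O5 is 0.97 Å long (0.78), H7-N7 is 1.80 Å long (0.06), N3-H3 is 1.69 Å long (0.10). At 75% of that stretch the path is not yet at its end: the energy there lies 15.7 kcal/mol above the minimum at the product end of the path. The step carries a -56.8 kcal/mol reaction energy in electronic energy between the minima at the two ends of the path at B3LYP-D3(BJ)/def2-SVP in the gas phase. For steps of this kind the more reliable ωB97M-V/def2-TZVP puts the reaction energy about 9 kcal/mol lower than B3LYP-D3(BJ)/def2-SVP does, which would make it about -66 kcal/mol for this step.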